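`CC(=O)O[c:5]1nc[cH:2][n:9][n:4]1.COB(OC)[C:8]#[CH:7]`

I look at the drawn atoms. The ring of the first molecule has six atoms, three of them nitrogen. C5 carries an acetoxy group through its oxygen, and C5 is bonded to N4. N4 is bonded to N9, and N9 is bonded to C2. C2 carries a hydrogen. So N4 and N9 are neighbours, and they lie between C5 and C2. The second molecule is an alkyne. C8 carries the boron with its two methoxy groups. C7, the other alkyne carbon, carries a hydrogen. I write the step out: `CC(=O)O[c:5]1nc[cH:2][n:9][n:4]1.COB(OC)[C:8]#[CH:7]>>COB(OC)[c:8]1[c:5](OC(C)=O)nc[cH:2][cH:7]1.[N:9]#[N:4]`.

I read it across. C5-C8 forms and C2-C7 forms. C5-N4 breaks and N9-C2 breaks. N4 and N9 leave as dinitrogen. The new ring has six atoms, one of them nitrogen, and the acetoxy group and the boron now stand on neighbouring carbons, C5 and C8. The step drawn here, read from left to right, is a Diels-Alder reaction of a triazine or pyridazine with an alkyne in which dinitrogen leaves in the same kinetic step. From the saddle point the path followed at this level leads down to the aromatic ring and dinitrogen and passes the bicyclic adduct's geometry without stopping at a minimum.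

Now I fix where the geometries come from. The saddle point and the minima on both sides were optimised at B3LYP-D3(BJ)/def2-SVP. Every other level I use is a single point on those geometries. How high is the barrier? How far does that number differ from level to level? And what is the reaction energy at each level?

The setting, unless another is named: electronic energy, B3LYP-D3(BJ)/def2-SVP, the gas phase, with a barrier measured from the separated molecules. I take the shifts one level at a time. I start with this one: in electronic energy in the gas phase, the change from B3LYP-D3(BJ)/def2-SVP to M06-2X/6-311+G(d,p)//B3LYP-D3(BJ)/def2-SVP raises the barrier, counted from the separated molecules, by 5.5 kcal/mol. Next, in electronic energy in the gas phase, the change from B3LYP-D3(BJ)/def2-SVP to M06-2X/def2-TZVP//B3LYP-D3(BJ)/def2-SVP raises the barrier, counted from the separated molecules, by 7.6 kcal/mol. I move on to another name: in electronic energy in the gas phase, the change from B3LYP-D3(BJ)/def2-SVP to PBE0-D3(BJ)/def2-SVP//B3LYP-D3(BJ)/def2-SVP lowers the barrier, counted from the separated molecules, by 2.4 kcal/mol. Finally, in electronic energy in the gas phase, the change from B3LYP-D3(BJ)/def2-SVP to ωB97X-D/def2-SVP//B3LYP-D3(BJ)/def2-SVP raises the barrier, counted from the separated molecules, by 4.2 kcal/mol.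

How high is the saddle point, then, level by level? The barrier in electronic energy above the separated molecules in the gas phase, always with the saddle point and the minima on both sides as optimised at B3LYP-D3(BJ)/def2-SVP, comes to 16.5 kcal/mol at B3LYP-D3(BJ)/def2-SVP, 22.0 kcal/mol at M06-2X/6-311+G(d,p), 24.1 kcal/mol at M06-2X/def2-TZVP, 14.1 kcal/mol at PBE0-D3(BJ)/def2-SVP and 20.7 kcal/mol at ωB97X-D/def2-SVP.

I turn to the two ends of the step. The calculation gives a reaction energy of -97.5 kcal/mol at B3LYP-D3(BJ)/def2-SVP in the gas phase, in electronic energy, between the separate, relaxed molecules of the two sides. Next stand a reaction energy of -98.3 kcal/mol at M06-2X/6-311+G(d,p)//B3LYP-D3(BJ)/def2-SVP in the gas phase, in electronic energy, between the separate, relaxed molecules of the two sides and a reaction energy of -97.7 kcal/mol at M06-2X/def2-TZVP//B3LYP-D3(BJ)/def2-SVP in the gas phase, in electronic energy, between the separate, relaxed molecules of the two sides. Then come a reaction energy of -99.0 kcal/mol at PBE0-D3(BJ)/def2-SVP//B3LYP-D3(BJ)/def2-SVP in the gas phase, in electronic energy, between the separate, relaxed molecules of the two sides and a reaction energy of -99.1 kcal/mol at ωB97X-D/def2-SVP//B3LYP-D3(BJ)/def2-SVP in the gas phase, in electronic energy, between the separate, relaxed molecules of the two sides.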